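Let us start from the drawing, class, and here is the step: `CC/[CH:3]=[N+:2](/C)[O-:1].C[C:5]#[C:4]CC#N>>CC[C@@H:3]1[N:2](C)[O:1][C:4](CC#N)=[C:5]1C`. Look at the left-hand partner. C3 carries an ethyl group and one hydrogen, and it is double-bonded to N2. N2 carries a methyl group and the formal positive charge, and O1, bonded to N2, carries the formal negative charge. Now the right-hand partner. C5 and C4 are the two ends of the triple bond: C5 carries a methyl group, and C4 carries a methylene group that bears the cyano group.

As drawn, from left to right, this step is a 1,3-dipolar cycloaddition of a nitrone to an alkyne.

What can you read off the two sides? Two bonds form, C3-C5 and O1-C4. N2 stays bonded to both C3 and O1, so a five-membered ring closes, and you can walk round it: C3, N2, O1, C4, C5. C3-N2 drops to a single bond, and in the ring C5 and C4 are joined by a double bond. C3 now bears four different groups: the hydrogen, the ethyl group, N2 and C5. The ethyl group, both methyl groups and the cyano group come through as they were drawn.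

Now to the calculation. The level is B3LYP-D3(BJ)/def2-SVP in the gas phase and the energies are given in electronic energy, unless something else is named; a barrier is counted from the complex of the two partners. Bond orders are Wiberg bond orders in the IAO basis.

Walk along the path with your eye on C3-C5 and O1-C4. 24% into the stretch of the path in which the bonds change, the electronic energy at B3LYP-D3(BJ)/def2-SVP in the gas phase stands at 17.6 kcal/mol above the complex of the two partners; C3-C5 is 2.44 Å long (bond order 0.15), O1-C4 is 2.29 Å long (0.15).

Where does the transition state lie? The transition state comes at 41% of the stretch of the path in which the bonds change. And how high is it? The calculation finds a barrier above the complex of the two partners, in electronic energy at B3LYP-D3(BJ)/def2-SVP in the gas phase that comes to 20.2 kcal/mol. Beside that figure stands a barrier above the complex of the two partners, in electronic energy at ωB97M-V/def2-TZVP//B3LYP-D3(BJ)/def2-SVP in the gas phase that comes to 22.0 kcal/mol.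

How far have the two forming bonds come at that saddle point? At the transition state the two forming bonds stand, on average, at 31% of their change in bond order; under 40% counts as early and over 60% as late, so it is early; the per cent of the stretch measures something else, the place on the way. The path has a single stage.

Now go over the top and look again at C3-C5 and O1-C4. 50% into the stretch of the path in which the bonds change, the electronic energy at B3LYP-D3(BJ)/def2-SVP in the gas phase stands at 19.1 kcal/mol above the complex of the two partners; C3-C5 is 2.09 Å long (bond order 0.46), O1-C4 is 2.03 Å long (0.41). At 50% of that stretch the path is not yet at its end: the energy there lies 56.3 kcal/mol above the minimum at the product end of the path. For the whole step the calculation gives a reaction energy of -37.2 kcal/mol between the minima at the two ends of the path, in electronic energy at B3LYP-D3(BJ)/def2-SVP in the gas phase.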